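Let us look at what is drawn on the board before anything else. The diazo compound `CC(=O)[C:6](C)=[N+:1]=[N-:5]` has two groups on C6, an acetyl group and a methyl group, and C6 is bonded to N1, which is bonded to the terminal nitrogen N5. The alkyne `c1cc([C:3]#[CH:4])ccn1` has a pyridine ring on C3, while C4 carries a hydrogen. Each end of the chain C6, N1, N5 has to find one alkyne carbon, and two pairings are open. The substituted carbon at nitrogen path is `CC(=O)[C:6](C)=[N+:1]=[N-:5].c1cc([C:3]#[CH:4])ccn1>>CC(=O)[C@:6]1(C)[N:1]=[N:5][C:3](c2ccncc2)=[CH:4]1`: C6-C4 forms, N5-C3 forms, and the pyridine ring ends up on the ring carbon bonded to N5, as in `CC(=O)[C@@]1(C)C=C(c2ccncc2)N=N1`. The substituted carbon at carbon path is `CC(=O)[C:6](C)=[N+:1]=[N-:5].c1cc([C:3]#[CH:4])ccn1>>CC(=O)[C@@:6]1(C)[N:1]=[N:5][CH:4]=[C:3]1c1ccncc1`: C6-C3 forms, N5-C4 forms, and the pyridine ring ends up on the carbon next to C6, as in `CC(=O)[C@@:6]1(C)[N:1]=[N:5][CH:4]=[C:3]1c1ccncc1`. On both paths a ring of five atoms closes, C6-N1 drops to a single bond, and C3-C4 drops from a triple to a double bond.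

What should we look for before any number? The forecaster reasoned that C6 would be the nucleophilic end of the dipole, with the largest coefficient in the highest occupied orbital. The forecaster reasoned that the pyridine ring would lower the alkyne's empty orbital and polarize it toward C4. It argued that the best orbital match would therefore pair C6 with C4 and N5 with C3. The forecaster thought that the other pairing would put the pyridine ring right against the acetyl and methyl groups on C6 and twist it out of conjugation. With the small C4 on C6, the pyridine ring would face only the slender nitrogen end, and the forecaster judged that both arguments would point the same way. The forecaster expected that the substituted carbon at nitrogen path would have the lower barrier.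

Here we fix our terms: energies are given in electronic energy at ωB97M-V/def2-TZVP//B3LYP-D3(BJ)/def2-SVP in the gas phase, unless something else is named, and a barrier is counted from the separated molecules. The blind forecast that the substituted carbon at nitrogen path would have the lower barrier does not hold: the barrier in electronic energy above the separated molecules at ωB97M-V/def2-TZVP//B3LYP-D3(BJ)/def2-SVP in the gas phase on the substituted carbon at nitrogen path, 15.5 kcal/mol, and that on the substituted carbon at carbon path, 16.3 kcal/mol, are about the same.

Now to the saddle points behind those two barriers. In both transition states the acetyl carbonyl group is s-trans to the reacting C6-N1 double bond, and in each the reacting atoms form a ring of five atoms. In the calculation, the pairing of C6 with C4 has lengths of 2.12 Å for C6-C4 and 2.39 Å for N5-C3 at the transition state of the substituted carbon at nitrogen path. The pairing of C6 with C3 shows lengths of 2.36 Å for C6-C3 and 2.08 Å for N5-C4 at the transition state of the substituted carbon at carbon path. Look at the partners: C4 meets C6 at one saddle point and N5 at the other, and C3 does the reverse.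

What do these two geometries come to in energy? The barrier in electronic energy above the separated molecules at ωB97M-V/def2-TZVP//B3LYP-D3(BJ)/def2-SVP in the gas phase of the substituted carbon at carbon path and that of the substituted carbon at nitrogen path lie 0.8 kcal/mol apart, which counts as about the same. Where does that leave the fork? The substituted carbon at nitrogen path and the substituted carbon at carbon path lie too close to name a winner.

Next we ask what sets the two transition states apart, and we need terms for it: the charges are IAO charges and the bond orders are of Wiberg's kind, in the IAO basis, at B3LYP-D3(BJ)/def2-SVP. On position along each path, the transition state is early in both paths. On the diazo side, the two paths are about the same in the charge on C6 and the charge on N5, all at the transition state. The alkyne carbons are where we look next. In the pairing of C6 with C4, these atoms carry a charge of -0.22 e on C4 at the transition state of the substituted carbon at nitrogen path and a charge of -0.06 e on C3. In the pairing of C6 with C3, they carry a charge of -0.21 e on C4 at the transition state of the substituted carbon at carbon path and a charge of -0.06 e on C3.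

The barrier heights can be read a second way. The barrier in electronic energy above the separated molecules at B3LYP-D3(BJ)/def2-SVP in the gas phase on the substituted carbon at nitrogen path, 12.2 kcal/mol, and that on the substituted carbon at carbon path, 12.0 kcal/mol, are about the same. That leaves the two products: the reaction energy in electronic energy between the separate, relaxed molecules of the two sides at ωB97M-V/def2-TZVP//B3LYP-D3(BJ)/def2-SVP in the gas phase on the substituted carbon at nitrogen path, -50.7 kcal/mol, and that on the substituted carbon at carbon path, -49.9 kcal/mol, are about the same.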